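Look at what the forecaster had in front of it, and at nothing else: `CO[C:8](=[CH2:5])[CH2:9][O:4][C:6](SC)=[S:3]>>CO[C:8]([CH2:5][S:3][C:6](SC)=[O:4])=[CH2:9]`. Its first thought was that a carbon-sulfur double bond would be traded for a carbon-oxygen double bond. It also reasoned that a weak carbon-oxygen bond would give way to a carbon-sulfur single bond.

Now read the drawing with me, label by label. O4 is bonded to C9 and to C6. C6 carries S3 through a double bond, and it also carries the methylthio group. C9 is bonded to C8, and C8 carries the methoxy group and a double bond to C5. On the right of the arrow, O4-C9 breaks and S3-C5 forms. C6-O4 rises to a double bond and S3-C6 drops to a single bond. In the three-carbon part, C9-C8 rises to a double bond and C8-C5 drops to a single bond.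

As drawn, from left to right, this step is a concerted [3,3] rearrangement of an O-allylic thiono compound to the S-allylic thiolo compound.

The path you are looking at has a boat transition state: the six atoms of the ring lie roughly as in the boat form of cyclohexane, not as in its chair form.

What should you picture at the top of the climb? The forecaster argued that a strong driving force would push the transition state toward the reactant side. It concluded that the transition state would be early. O4-C9 should then be only modestly stretched, and S3-C5 should still be quite long.

And how high should the climb be? The forecaster reasoned that the methoxy group on C8 would stabilise partial positive character at C9 (probably a mistake, since a group on the middle carbon of an allyl unit cannot share that charge by resonance), and that this would lower the barrier. It assumed that the boat would cost some energy against a chair, and it reasoned that this would push the barrier up again.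

Now you can open the calculation, and you start with the bond that breaks. The optimised structures have O4-C9 at 1.44 Å at the reactant end of the path and O4-C9 at 1.95 Å at the transition state. The forecast of 1.98 Å for O4-C9 is 0.03 Å longer than the calculated value and counts as a hit.

What about the bond that forms? Along the computed path you find S3-C5 at 1.84 Å at the product end of the path and S3-C5 at 2.65 Å at the transition state. The forecast of 2.55 Å for S3-C5 is 0.10 Å shorter than the calculated value and counts as a hit.

Now turn to the look of the saddle point, with one convention in hand: charges are IAO charges and bond orders are Wiberg bond orders in the IAO basis, at B3LYP-D3(BJ)/def2-SVP. Take the two bonds that are being made and broken, where the calculation finds an O4-C9 bond order of 0.40 at the transition state and an S3-C5 bond order of 0.26. The two bonds at C6 stand at a C6-O4 bond order of 1.44 and an S3-C6 bond order of 1.38. The three-carbon part has a C9-C8 bond order of 1.30 and a C8-C5 bond order of 1.50.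

How far along is each breaking or forming bond? O4-C9 has covered 55% of the way to its product bond order, and S3-C5 has covered 27% of the way to its product bond order. The two forming and breaking bonds have made 41% of their change in bond order on average. The blind forecast that the transition state would be early does not hold: the transition state is central.

Which bond moves in the sequence of events? Along the path O4-C9 changes before S3-C5, and the path has a single stage. Note as well a synchronicity of 0.66 at the transition state.

That brings you to the energies, and they need their own convention. Unless something else is named, an energy here is an electronic energy at ωB97M-V/def2-TZVP on geometries from B3LYP-D3(BJ)/def2-SVP in the gas phase, and a barrier is counted from the minimum at the reactant end of the path.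

What does the whole step release? The calculation gives a reaction energy of -11.4 kcal/mol in electronic energy between the minima at the two ends of the path at ωB97M-V/def2-TZVP//B3LYP-D3(BJ)/def2-SVP in the gas phase.

Does a continuum medium touch the climb? Here the calculation says that going from the gas phase to the SMD (solvation model based on density) continuum model of toluene at B3LYP-D3(BJ)/def2-SVP, in electronic energy, moves the barrier, counted from the reactant at its lowest located minimum, by 0.7 kcal/mol, which counts as about the same. By the same calculation, going from the gas phase to the SMD (solvation model based on density) continuum model of acetonitrile at B3LYP-D3(BJ)/def2-SVP, in electronic energy, lowers the barrier, counted from the reactant at its lowest located minimum, by 1.6 kcal/mol.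

So how high is the climb itself? In the calculation, keeping the structures of the saddle point and of the minima on both sides as B3LYP-D3(BJ)/def2-SVP gave them, the barrier in electronic energy above the minimum at the reactant end of the path in the gas phase is 26.3 kcal/mol at B3LYP-D3(BJ)/def2-SVP, 29.5 kcal/mol at B3LYP/6-31G(d), 30.0 kcal/mol at PBE0-D3(BJ)/def2-SVP, 33.1 kcal/mol at ωB97X-D/def2-TZVP and 32.9 kcal/mol at ωB97M-V/def2-TZVP. The blind forecast of 27.0 kcal/mol for the barrier in electronic energy above the minimum at the reactant end of the path at ωB97M-V/def2-TZVP//B3LYP-D3(BJ)/def2-SVP in the gas phase lies 5.9 kcal/mol under the calculated value.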